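Notes to self, groups on the reacting atoms come first, in `COC(=O)c1ccc(C[CH2:1][C:5](=O)[CH:2]=[N+:8]=[N-:7])cc1>>COC(=O)c1ccc(C[CH2:1][CH:2]=[C:5]=O)cc1.[N:8]#[N:7]`: C5 is a ketone carbon, with its doubly bonded oxygen, the methylene C1 on one side and C2 on the other. C2 bears one hydrogen and the diazo group, with the formal plus charge on N8 and the formal minus charge on N7. C1 bears two hydrogens and is attached to a second methylene, and that carbon is attached to a benzene ring. Para to this chain on the six-membered ring stands the methyl ester group. So the reactant is an alpha-diazo ketone, with the diazo carbon on one side of the carbonyl and a chain of two methylene carbons ending in the aryl group on the other.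

The step drawn here, read from left to right, is a Wolff rearrangement.

Reading the two sides against each other: C1 is bonded to C5 on the left and to C2 on the right. So C1-C5 breaks and C1-C2 forms, which moves the whole arylethyl chain from one carbon to its neighbour. The other break is C2-N8. N8 and N7 leave C2 as one unit, dinitrogen, a neutral molecule with neither formal charge left on it, and N8-N7 rises to a triple bond. C5-C2 rises to a double bond. The ring, the ester group and the two hydrogens on C1 are drawn alike on both sides, and C2 keeps its one hydrogen. New in the product is a ketene: C2 now bears C1 and that hydrogen, and C5 bears only its oxygen and C2, doubly bonded to each.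

On geometries from B3LYP-D3(BJ)/def2-SVP throughout: electronic energies in the gas phase, with barriers from the reactant at its lowest located minimum.

From B3LYP-D3(BJ)/def2-SVP to B3LYP-D3(BJ)/def2-TZVP this step's barrier goes from 44.1 kcal/mol to 38.8 kcal/mol: by -5.3 kcal/mol.

The class's own record, 105 steps computed alike: a median move of -5.7 kcal/mol, eight of ten from -6.2 kcal/mol to -4.9 kcal/mol: this step lies inside that span.

The barrier at B3LYP-D3(BJ)/def2-SVP with the class's median added came within 0.8 kcal/mol of the barrier at B3LYP-D3(BJ)/def2-TZVP in eight of ten or more of these steps: allow for as much on a next step of the class.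

This step's own sum, 38.4 kcal/mol, misses its barrier at B3LYP-D3(BJ)/def2-TZVP by 0.4 kcal/mol: within the allowance; without the median added the miss is 5.3 kcal/mol; this step is one of the 105 steps counted.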